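Two bonds have to be made in `N#CC[N:2]=[N+:8]=[N-:7].N#C[C:1]#[CH:6]>>N#CC[n:2]1[n:8][n:7][cH:6][c:1]1C#N`: N2-C1 and N7-C6. No bond breaks outright, yet three bonds of the reactants end up as ring bonds: N2-N8 and N8-N7, drawn double in the azide, and C1-C6, drawn triple in the alkyne. The partners are the azide `N#CC[N:2]=[N+:8]=[N-:7]` and the alkyne `[CH:6]#[C:1]C#N`. In the azide a chain of three nitrogen atoms runs N2, N8, N7. N2 carries the cyanomethyl group, a methylene joined to a cyano group; N8, in the centre of the chain, bears the formal positive charge, and N7, at its end, bears the formal negative charge. In the alkyne, C1 carries a cyano group and C6 carries the one hydrogen, so the two ends of the triple bond differ. Each partner thus has two distinct ends, and the first question is which end meets which. As drawn, N2 meets C1 and N7 meets C6, while N8 stays between N2 and N7 and gains no new neighbour. The product `N#CC[n:2]1[n:8][n:7][cH:6][c:1]1C#N` is a five-membered ring of three nitrogen atoms and two carbon atoms, running N2, N8, N7, C6, C1 and back to N2. N2 keeps the cyanomethyl group and C1 keeps its cyano group, so the two substituents stand on neighbouring ring atoms. C6 keeps its hydrogen, and N8 and N7 carry no substituent. No atom is lost: the product holds every atom of both reactants, and it is drawn with no formal charges. Both cyano groups and the methylene pass through the step unchanged as drawn. N2-C1 and N7-C6 form in the same step, so a single saddle point separates the complex of the two partners from the product. How high does that saddle point lie?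

Energies are electronic, at B3LYP-D3(BJ)/def2-SVP; the barrier is counted from the complex of the two partners; each number in a solvent rests on single points at the gas-phase geometries and is set against the gas phase; 0.5 kcal/mol or less counts as about the same. For this step the calculation arrives at a barrier of 17.8 kcal/mol in the gas phase. In the conductor-like model acetonitrile leaves the barrier unchanged to the tenth of a kcal/mol and toluene leaves it unchanged to the tenth of a kcal/mol: both count as about the same as in the gas phase. In SMD acetonitrile lowers the barrier by 0.7 kcal/mol and toluene lowers it by 0.8 kcal/mol. For toluene SMD leaves the barrier 0.8 kcal/mol below the conductor-like model's, the larger of the two gaps between the models. By charge is meant the IAO charge. The labelled atoms are N2, N8 and N7 of the azide chain and C1 and C6 of the alkyne; N2-C1 and N7-C6 form at them, and the bond orders of N2-N8, N8-N7 and C1-C6 change. At the transition state the labelled atoms bear 0.21 e less charge, signs aside, than at the reactant end of the path. In every 100 steps computed alike whose labelled atoms bear over 0.10 e less charge, signs aside, at the transition state, acetonitrile in the conductor-like model lowers the barrier in 31, raises it in 32 and leaves it about the same in 37: this step belongs to the 37 with about the same barrier; in SMD acetonitrile lowers this step's barrier.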